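On seeing the two structures, the forecaster thought of a six-membered ring closing in one go, with one molecule lending four atoms and the other lending two. Let us put that on the board before we touch any number. The whole step is `Cl[C:8]([CH:9]=[C:2]=[O:3])=[O:4].FC(F)(F)/[N:7]=[CH:1]/c1ccccc1>>FC(F)(F)[N:7]1[C:2](=[O:3])[CH:9]=[C:8](Cl)[O:4][C@H:1]1c1ccccc1`. To have names for the two molecules: partner A is `[O:3]=[C:2]=[CH:9][C:8](=[O:4])Cl`, which bears C2, O3, O4, C8 and C9, and partner B is `FC(F)(F)/[N:7]=[CH:1]/c1ccccc1`, which bears C1 and N7. From the drawing alone we read that C2-N7 forms and O4-C1 forms, and that the product ring carries the chlorine on C8, the phenyl group on C1 and the trifluoromethyl group on N7.

Now the reasoning that went with that picture. The forecaster reasoned that the central carbon of the ketene unit, C2, should be strongly electrophilic, so that the lone pair on N7 would attack it readily. It expected the bond from C2 to N7 to be the more advanced of the two at the saddle point. The forecaster judged the carbonyl oxygen O4 to be a weaker nucleophile, and it thought that C1 would become attractive to O4 only as positive charge develops once nitrogen has engaged. The contact between O4 and C1 should therefore still be long at the saddle point. The forecaster argued that partial formation of one bond would make up the transition state, so that its geometry should be early overall. On the barrier, the forecaster thought that the trifluoromethyl group would dampen the nucleophilicity of N7 and should add to the climb. It also reasoned that the chlorine on C8 and the conjugated acyl system would sharpen the electrophilicity of the ketene end. Counting from the complex, the forecaster assumed that the loss of free motion would already be paid.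

So much for what can be said from the drawing. We turn to the optimised saddle point, and we begin with geometry. It is a true saddle point with a single imaginary frequency of 180i cm-1. For the nitrogen bond the structure has C2-N7 at 1.92 Å at the transition state, against C2-N7 at 1.42 Å at the product end of the path. On that distance, the blind forecast of 1.95 Å for C2-N7 at the transition state is 0.03 Å longer than the calculated value and counts as a hit. The oxygen contact comes next: we find O4-C1 at 2.56 Å, and the ring ends up with O4-C1 at 1.44 Å at the product end of the path. The blind forecast of 2.50 Å for O4-C1 at the transition state is 0.06 Å shorter than the calculated value and counts as a hit.

What moves along the imaginary mode? Here of the stretching of the two forming bonds in the imaginary mode, C2-N7 makes up 96%.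

How far have the bonds come electronically? One convention before we answer: bond orders are Wiberg bond orders in the IAO basis and charges are IAO charges, at B3LYP-D3(BJ)/def2-SVP. With that in hand, C2-N7 stands at 39% of its change in bond order at the transition state, and O4-C1 stands at 3% of its change in bond order. In the calculation, on average the two forming bonds stand at 21% of their change in bond order. As to where the saddle point lies along the path, the blind forecast that the transition state would be early holds: the transition state is early.

Which way does the charge go? At the saddle point partner A has taken up 0.33 e of charge at the transition state. The frontier orbitals can be set beside this: the gap from the HOMO of partner B to the LUMO of partner A at B3LYP-D3(BJ)/def2-SVP, 5.0 eV, is smaller than the gap from the HOMO of partner A to the LUMO of partner B at B3LYP-D3(BJ)/def2-SVP, 5.7 eV.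

Now the energies, and again a convention belongs in front of them: the level is ωB97M-V/def2-TZVP//B3LYP-D3(BJ)/def2-SVP in the gas phase and the energies are given in free energy (harmonic, 1 M), unless something else is named; a barrier is counted from the complex of the two partners. Let us ask what each molecule pays to reach its shape at the saddle point. The answer is that the electronic distortion energy of partner A at B3LYP-D3(BJ)/def2-SVP in the gas phase, 19.8 kcal/mol, is larger than that of partner B, 2.4 kcal/mol. Against these costs the calculation sets an electronic interaction energy of -22.9 kcal/mol between the two distorted partners at the transition state at B3LYP-D3(BJ)/def2-SVP in the gas phase. Across the path as a whole we get a -5.9 kcal/mol reaction energy in free energy (harmonic, 1 M) between the minima at the two ends of the path at ωB97M-V/def2-TZVP//B3LYP-D3(BJ)/def2-SVP in the gas phase.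

That leaves the height of the climb itself, which is what we wrote at the bottom of the board. Computed from the complex, it is a barrier in free energy (harmonic, 1 M) above the complex of the two partners at ωB97M-V/def2-TZVP//B3LYP-D3(BJ)/def2-SVP in the gas phase that comes to 14.0 kcal/mol. Set against this number, the blind forecast of 20.0 kcal/mol for the barrier in free energy (harmonic, 1 M) above the complex of the two partners at ωB97M-V/def2-TZVP//B3LYP-D3(BJ)/def2-SVP in the gas phase lies 6.0 kcal/mol over the calculated value.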